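To name the bonds that have to be made and broken, a sceptic needs the drawing with its atom labels: `c1(CN2CCC(N)CC2)cc(CC=C)cc(c1O)-c1cc(c(O)cc1)C[CH:9]=[CH2:1].C1(CCCCC1)[C:8]#[N+:2][O-:5]>>c1(CC=C)cc(c(c(-c2ccc(O)c(c2)C[C@@H:9]2[CH2:1][C:8](C3CCCCC3)=[N:2][O:5]2)c1)O)CN1CCC(N)CC1`. This is a cycloaddition of a nitrile oxide to a terminal alkene. On the drawn structures, C1-C8 forms and C9-O5 forms. No bond is drawn as breaking outright. C9-C1 is a double bond in the substrate and becomes a single bond. C8-N2 is drawn triple in the cyclohexyl nitrile oxide and double in the product.

What stands next to these atoms? C1 is the terminal methylene of the alkene. C9 bears one hydrogen and the methylene that links it to a benzene ring carrying a hydroxyl group. C8 bears the cyclohexyl ring, and O5 is bonded to N2. The product holds a new five-membered ring. The substrate carries a second allyl group on the other benzene ring, and that group is unchanged in the product. The origin of the coordinates and energies is the neural network potential OrbMol v2. The potential imitates ωB97M-V with def2-TZVPD. Geometries and energies both include a correction from a small network trained on similar steps at the potential's target DFT level.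

Nothing drawn so far tells how long the forming bonds are at the transition state. What are those distances? The saddle point shows C1-C8 measuring 2.15 Å and C9-O5 at 2.31 Å. What do the same two bonds measure in the product? The computed structure shows a C1-C8 distance of 1.51 Å at the end of the path and C9-O5 measuring 1.45 Å at the product end of the path.

Lengths leave a question open: how much bonding is there at the transition state? A word on the measure comes in here: charges and Wiberg bond orders are those of GFN2-xTB. In the calculation, the new bonds appear as C1-C8 with a bond order of 0.27 in the transition structure and C9-O5 with a bond order of 0.18. And the bonds that the reactants bring? The substrate contributes C9-C1 with a bond order of 1.69 at the saddle. The cyclohexyl nitrile oxide contributes C8-N2 with a bond order of 2.11 and N2-O5 with a bond order of 1.35.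

Which partner gives electrons to the other at this geometry? The substrate has given up electron density at the transition state, and the cyclohexyl nitrile oxide has taken up electron density at the saddle point.

One thing remains unasked: what does this arrangement cost? For the energies, barriers count from the two partners' complex, in gas-phase electronic energy. How high is the step? The calculation arrives at a barrier of 18.5 kcal/mol. And where does the step finish, on the far side of that barrier? For the product, the computed structures give a -41.9 kcal/mol reaction energy between the minima at either end. The start is one located arrangement of the partners, in one conformer, which need not be the lowest.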